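In `COc1ccc([C:1]2=[CH:2][CH2:7][N:8]=[N:3][CH2:9]2)cc1` a para-methoxyphenyl group stands on C1, one of the two ring carbons joined by the carbon-carbon double bond; the other, C2, bears a hydrogen. C2 is bonded to the methylene carbon C7, and C1 on its other side to the methylene carbon C9. The six-membered ring closes through two nitrogens that share a double bond: C7 is bonded to N8, and C9 to N3. The aryl group therefore stands directly on a carbon of the reacting framework, and each nitrogen has a methylene carbon as its neighbour.

The products as drawn fix what has to change. C7-N8 breaks and C9-N3 breaks, and N3-N8 rises to a triple bond, which releases `N#N`. C7-C2 rises to a double bond, C1-C9 rises to a double bond, and C2-C1 drops to a single bond, which leaves the diene `[CH2:7]=[CH:2][C:1](=[CH2:9])c1ccc(OC)cc1` with the aryl group on C1.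

How high is the barrier to this loss of dinitrogen, and how far does the number depend on the level at which it is taken? The saddle point and the minima on both sides were optimised at B3LYP-D3(BJ)/def2-SVP in the gas phase, and each other level is a single point on those geometries. Throughout, the level is B3LYP-D3(BJ)/def2-SVP in the gas phase and the energies are given in electronic energy, unless something else is named; a barrier is counted from the reactant at its lowest located minimum.

The first question concerns the dispersion term. At B3LYP-D3(BJ)/def2-SVP, in electronic energy, the D3(BJ) dispersion term moves the barrier, counted from the reactant at its lowest located minimum, by 0.1 kcal/mol, which counts as about the same. Next comes a pair of levels that share one functional and carry different basis sets. Going from B3LYP-D3(BJ)/def2-SVP to M06-2X/6-311+G(d,p)//B3LYP-D3(BJ)/def2-SVP, in electronic energy in the gas phase, raises the barrier, counted from the reactant at its lowest located minimum, by 1.7 kcal/mol. For the second member of the pair, going from B3LYP-D3(BJ)/def2-SVP to M06-2X/def2-TZVP//B3LYP-D3(BJ)/def2-SVP, in electronic energy in the gas phase, raises the barrier, counted from the reactant at its lowest located minimum, by 1.8 kcal/mol. Two further functionals remain. Going from B3LYP-D3(BJ)/def2-SVP to PBE0-D3(BJ)/def2-TZVP//B3LYP-D3(BJ)/def2-SVP, in electronic energy in the gas phase, raises the barrier, counted from the reactant at its lowest located minimum, by 2.5 kcal/mol. The last of the set brings one more name: going from B3LYP-D3(BJ)/def2-SVP to ωB97X-D/6-311+G(d,p)//B3LYP-D3(BJ)/def2-SVP, in electronic energy in the gas phase, raises the barrier, counted from the reactant at its lowest located minimum, by 3.6 kcal/mol.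

What, then, is the height of the saddle point at each level, taken in the same order? The barrier in electronic energy above the reactant at its lowest located minimum in the gas phase, always with the saddle point and the minima on both sides as optimised at B3LYP-D3(BJ)/def2-SVP, comes to 10.5 kcal/mol at B3LYP-D3(BJ)/def2-SVP, 10.6 kcal/mol at B3LYP/def2-SVP, 12.2 kcal/mol at M06-2X/6-311+G(d,p), 12.3 kcal/mol at M06-2X/def2-TZVP, 13.0 kcal/mol at PBE0-D3(BJ)/def2-TZVP and 14.1 kcal/mol at ωB97X-D/6-311+G(d,p).

Now the energy of the step as a whole, from `COc1ccc(C2=CCN=NC2)cc1` to the separate molecules `C=CC(=C)c1ccc(OC)cc1` and `N#N`. Taking the levels in the same order once more, the ring opening carries a reaction energy in electronic energy between the separate, relaxed molecules of the two sides at B3LYP-D3(BJ)/def2-SVP in the gas phase that comes to -29.5 kcal/mol. Beside it stands a reaction energy in electronic energy between the separate, relaxed molecules of the two sides at B3LYP/def2-SVP//B3LYP-D3(BJ)/def2-SVP in the gas phase that comes to -32.8 kcal/mol. The pair that shares one functional shows a reaction energy in electronic energy between the separate, relaxed molecules of the two sides at M06-2X/6-311+G(d,p)//B3LYP-D3(BJ)/def2-SVP in the gas phase that comes to -34.9 kcal/mol, and also a reaction energy in electronic energy between the separate, relaxed molecules of the two sides at M06-2X/def2-TZVP//B3LYP-D3(BJ)/def2-SVP in the gas phase that comes to -35.8 kcal/mol. The two remaining functionals give a reaction energy in electronic energy between the separate, relaxed molecules of the two sides at PBE0-D3(BJ)/def2-TZVP//B3LYP-D3(BJ)/def2-SVP in the gas phase that comes to -25.8 kcal/mol, and then a reaction energy in electronic energy between the separate, relaxed molecules of the two sides at ωB97X-D/6-311+G(d,p)//B3LYP-D3(BJ)/def2-SVP in the gas phase that comes to -32.3 kcal/mol.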